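Ethyl member: `CC/[CH:1]=[N+:6](/C)[CH2-:2].Br[C:5]#[CH:10]>>CC[C@@H:1]1[N:6](C)[CH2:2][CH:10]=[C:5]1Br`

Acetyl member: `C/[N+:6]([CH2-:2])=[CH:1]/[C:4](C)=[O:9].Br[C:5]#[CH:10]>>C[N:6]1[CH2:2][CH:10]=[C:5](Br)[C@H:1]1[C:4](C)=[O:9]`

The two reactions shown share their class: either one, taken from left to right as drawn, is a 1,3-dipolar cycloaddition of an azomethine ylide to an alkyne.

Both members start from the same alkyne, bromoacetylene, with bromine on C5 and hydrogen on C10. Its partner on the left-hand side is an azomethine ylide: C1 is double-bonded to the positively charged nitrogen N6, which also carries a methyl group and the negatively charged methylene carbon C2. On the right-hand side of each reaction stands one neutral molecule, a five-membered ring that runs N6, C1, C5, C10, C2 and back to N6. The right-hand side has two bonds that the left-hand side lacks: C1-C5 and C2-C10. No bond between two atoms is gone outright. As drawn, the triple bond C5-C10 becomes a ring double bond, C1-N6 drops to a single bond, and both formal charges disappear. The one changed group sits on C1: an ethyl group in the ethyl member, and in the acetyl member an acetyl group, attached through its carbonyl carbon C4, with the carbonyl oxygen O9 on C4. On both sides of each reaction, this group is bonded directly to C1, an atom whose bonds change. On the right-hand side, C1 is the ring carbon between N6 and C5.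

Only the kind of energy changes; level and medium stay B3LYP-D3(BJ)/def2-SVP and the gas phase; right-hand side less left-hand side, taken between the separate, relaxed molecules of the two sides: that is either member's reaction energy; reactants and products keep the structures optimised at B3LYP-D3(BJ)/def2-SVP, where their harmonic frequencies are computed as well; two reaction energies within 1.0 kcal/mol of each other are too close to call; otherwise the more negative one is named as the lower; free energy is meant at 298.15 K, with each molecule as an ideal gas at 1 atm; both reactions join two molecules into one; the entropy lost with the free motion of two molecules enters only the free energy, with a plus sign.

The reaction energies in electronic energy are -93.4 kcal/mol (the ethyl member) and -75.0 kcal/mol (the acetyl member); the ethyl member's reaction energy is the lower of the two, by 18.4 kcal/mol.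

In free energy the ethyl member shows a reaction energy of -75.4 kcal/mol, the acetyl member one of -59.7 kcal/mol; the ethyl member's reaction energy is the lower of the two, by 15.7 kcal/mol.

The acetyl member's reaction energy less the ethyl member's equals the energy of an exchange on paper, in which the acetyl member's reaction runs forwards and the ethyl member's backwards.

From electronic energy to free energy, +18.0 kcal/mol is the shift of the ethyl member's reaction energy and +15.3 kcal/mol that of the acetyl member's; the difference was +18.4 kcal/mol and becomes +15.7 kcal/mol: a change of 2.7 kcal/mol.

The count for this class covers 545 pairs built from 374 reactions: a reaction energy shifts by 17.7 kcal/mol in the median, a difference by 0.7 kcal/mol (sizes only); eight in ten differences change by 1.6 kcal/mol at most; a lower member can be named in electronic energy in 468 pairs: in free energy the same member is lower in 429, the other in none, and the call is too close in 39; that count includes this pair.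

Looking ahead to the next pair of this class, the difference in free energy can be put equal to the one in electronic energy, a rule that is off by 1.6 kcal/mol or less eight times out of ten; in 429 of the 468 ranked pairs the lower member stays the same; the 0.7 kcal/mol of a difference compares with 17.7 kcal/mol for a reaction energy on its own: at least double; agreement between the two settings is counted; the accuracy of the harmonic treatment is a separate matter.

The rule, applied to this pair, misses by 2.7 kcal/mol, outside the 1.6 kcal/mol allowed; the ethyl member stays the lower member, in electronic energy and in free energy.

How often such an estimate holds was counted on some computed cases of the class; for further cases it may hold less often.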